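In the reaction `CC(=O)O/[CH:9]=[CH:2]/[O:8][CH2:3][C:7]#[CH:5]>>CC(=O)O[C@H:9]([CH:5]=[C:7]=[CH2:3])[CH:2]=[O:8]`, an acetoxy group sits on C9 and the ether oxygen O8 on C2, the two carbons of the double bond C9-C2, while O8 also carries the methylene carbon C3, which is attached to the terminal alkyne C7-C5. The step drawn here, read from left to right, is a propargyl Claisen-type [3,3]-sigmatropic rearrangement to an allene. The reactant is at once an enol acetate and a propargyl enol ether, and six of its atoms form an open chain: C9, C2, O8, C3, C7, C5. The product is an aldehyde with an allene on the neighbouring carbon. On the product side, C9-C5 is a new bond between the two ends of that chain, and O8-C3, the central bond of the chain, is gone. C2-O8 rises to a double bond, the carbonyl group of the aldehyde. C3-C7 rises to a double bond, and C9-C2 drops to a single bond. C7-C5, a triple bond in the reactant, is a double bond in the product. C7 is the central allene carbon, bearing no hydrogen, and C3 is the methylene end of the allene. C9 is a stereocentre as drawn, with four different substituents: the acetoxy oxygen, one hydrogen, C2 and C5. Each reaction energy is taken between the reactant and the product, each at its lowest located minimum; all energies are electronic energies in the gas phase; the geometries come from B3LYP-D3(BJ)/def2-SVP and stay the same at both levels. The reaction energy of this step is -21.7 kcal/mol at M06-2X/def2-TZVP, -25.2 kcal/mol at ωB97M-V/def2-TZVP; the shift is -3.5 kcal/mol. In this class, with 197 steps counted, the median shift is -3.1 kcal/mol, with eight of ten between -3.8 kcal/mol and -2.7 kcal/mol; this step, one of those counted, lies inside that span. With a further step of this class in hand, its reaction energy at M06-2X/def2-TZVP less 3.1 kcal/mol stands for the one at ωB97M-V/def2-TZVP, allowing 0.7 kcal/mol, as far as that span reaches from the median; that margin is on the change of level alone. Applied to this step, the rule turns -21.7 kcal/mol into -24.8 kcal/mol (less 3.1 kcal/mol); the calculation at ωB97M-V/def2-TZVP has -25.2 kcal/mol; the difference, 0.4 kcal/mol, is inside the margin.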